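Which bonds change in `C[SiH:5](C)[CH2:2][C:9](c1ccoc1)=[O:8]>>C[SiH:5](C)[O:8][C:9](c1ccoc1)=[CH2:2]`, and what margin does the class of this step leave for a further one? The bond Si5-O8 has to be made and the bond Si5-C2 has to be broken. As drawn, from left to right, this step is a 1,3-shift of a silyl group from carbon to oxygen. On the left stands a ketone: the carbonyl carbon C9 carries O8 by a double bond, and its two further partners are the methylene carbon C2 and a furan ring. That ring has five members, four carbons and one oxygen, and it is joined to C9 through a carbon with a ring carbon on each side, one of which is bonded to the ring oxygen. C2 holds two hydrogens and is bonded to the silicon atom Si5, which also carries two methyl groups and one hydrogen. Si5, C2, C9 and O8 make an open chain, with Si5 and O8 at its two ends. On the right stands a silyl enol ether. Si5 has passed from C2 to O8, which now bridges silicon and C9. C9-O8 drops to a single bond and C2-C9 rises to a double bond. C2 is now a methylene end, and its one partner among the heavy atoms is C9. All energies are electronic energies in the gas phase; each reaction energy is taken between the reactant and the product, each at its lowest located minimum; the geometries come from B3LYP-D3(BJ)/def2-SVP and stay the same at both levels. The reaction energy of this step is -6.4 kcal/mol at B3LYP-D3(BJ)/def2-SVP, -8.6 kcal/mol at ωB97M-V/def2-TZVP; that is a shift of -2.2 kcal/mol. In this class, with 203 steps counted, the median shift is -1.8 kcal/mol, with eight of ten between -2.6 kcal/mol and -0.4 kcal/mol; this step is among those counted and lies inside that span. With a further step of this class in hand, its reaction energy at B3LYP-D3(BJ)/def2-SVP less 1.8 kcal/mol stands for the one at ωB97M-V/def2-TZVP, usually to within 1.4 kcal/mol, as far as that span reaches from the median; what the margin covers is the shift's spread among the counted steps, not the error of either level. For this step the rule yields -6.4 kcal/mol less 1.8 kcal/mol, that is -8.2 kcal/mol, where ωB97M-V/def2-TZVP gives -8.6 kcal/mol, a gap of 0.4 kcal/mol, inside the margin.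

How often such an estimate holds was counted on some computed cases of the class; for further cases it may hold less often.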